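Two molecules stand on the board. In `CN=[C:1]=[N:9]C` the central carbon C1 has a nitrogen doubly bonded on each side, N9 is one of them, and each nitrogen carries a methyl group. In `Clc1ccc([C:6](=[O:7])[OH:3])cc1` the carbon C6 holds the doubly bonded O7 and the hydroxyl oxygen O3 with H3 on it, and C6 sits on a benzene ring with a chlorine opposite. On the right we draw `C/N=[C:1](/[NH:9]C)[O:7][C:6](c1ccc(Cl)cc1)=[O:3]`, with the former H3 on N9, O7 on C1 and O3 doubly bonded to C6. So N9-H3 and C1-O7 form and O3-H3 breaks, while C6-O3 rises to a double bond, and O7-C6 and N9-C1 drop to single bonds. As drawn, from left to right, this step is an addition of a carboxylic acid to a carbodiimide over a ring of six, giving the O-acylisourea.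

The forecaster reasoned that the two flanking nitrogens would leave C1 electrophilic. It reasoned that N9 would be basic enough to take up H3. The forecaster argued that a ring through C1, N9, H3, O3, C6 and O7 would ease the barrier. The forecaster reasoned that the chlorine would help H3 leave and dampen O7 as a nucleophile. It concluded that these two effects should largely cancel. It expected a barrier like that of a plain aromatic acid. The attack of O7 on C1 should lead. The forecaster pictured N9 taking on negative charge from that attack. N9 should then pull H3 across from O3 late in the same event. The transition state should sit midway between the two ends. The path should run as one continuous stage with no intermediate shelf.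

Now we turn to the calculation. Barriers are counted from the complex of the two partners; unless something else is named they are given in electronic energy, in the gas phase, at B3LYP-D3(BJ)/def2-SVP. By bond order is meant the Wiberg bond order in the IAO basis, by charge the IAO charge.

We keep our eyes on H3 between N9 and O3, and on the pair C1-O7. At 3% of the stretch of the path in which the bonds change the electronic energy at B3LYP-D3(BJ)/def2-SVP in the gas phase is 5.4 kcal/mol above the complex of the two partners, with N9-H3 at 1.62 Å (bond order 0.19), C1-O7 at 2.43 Å (0.04), O3-H3 at 1.02 Å (0.66).

Where does the transition state lie? The transition state lies at 32% of the stretch of the path in which the bonds change. The blind forecast that the transition state would be central holds: judged by how far the bond changes have come at the transition state, 50% on average (under 40% early, over 60% late), the transition state is central; the per cent of the stretch says where it lies on the way, which is another measure.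

How high is the top? We write down a 15.9 kcal/mol barrier in electronic energy above the complex of the two partners at ωB97M-V/def2-TZVP//B3LYP-D3(BJ)/def2-SVP in the gas phase. Beside it goes a 14.4 kcal/mol barrier in electronic energy above the complex of the two partners at B3LYP-D3(BJ)/def2-SVP in the gas phase. The blind forecast of 17.0 kcal/mol for the barrier in electronic energy above the complex of the two partners at B3LYP-D3(BJ)/def2-SVP in the gas phase lies 2.6 kcal/mol over the calculated value.

Do O3-H3 and N9-H3 change in one motion or one after the other? Along the path O3-H3 and N9-H3 change together. And C1-O7 against N9-H3? The blind forecast that C1-O7 would change before N9-H3 along the path does not hold: along the path C1-O7 lags behind N9-H3. N9-H3 is half changed at 28% of the stretch of the path in which the bonds change, and C1-O7 is half changed at 51% of that stretch.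

Now the profile as a whole. The blind forecast that the path would run in one stage holds: the path has a single stage.

We read the three bonds N9-H3, C1-O7 and O3-H3 once more. At 97% of the stretch of the path in which the bonds change the electronic energy at B3LYP-D3(BJ)/def2-SVP in the gas phase is 0.6 kcal/mol above the complex of the two partners, with N9-H3 at 1.02 Å (bond order 0.81), C1-O7 at 1.47 Å (0.85), O3-H3 at 1.72 Å (0.08). The point at 97% of that stretch is not the path's end: its energy stands 6.9 kcal/mol above the minimum at the product end of the path. The calculation gives a reaction energy of -6.3 kcal/mol in electronic energy between the minima at the two ends of the path at B3LYP-D3(BJ)/def2-SVP in the gas phase.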